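At the reactant end of the path the drawing holds two separate molecules, and every bond that is to change still stands as written. One of them is `[CH:3]#[N+:1][O-:9]`. Its atoms form a chain of three: C3 carries a hydrogen and a triple bond to N1, N1 bears the formal positive charge, and O9, bonded to N1, bears the formal negative charge. The other molecule is `CN(C)[C:5]#[C:4]C`. A triple bond joins C5 and C4, C5 bears the dimethylamino group, and C4 bears a methyl group. The reaction as drawn is `[CH:3]#[N+:1][O-:9].CN(C)[C:5]#[C:4]C>>CN(C)[c:5]1[cH:3][n:1][o:9][c:4]1C`. As drawn, from left to right, this step is a 1,3-dipolar cycloaddition of a nitrile oxide to an alkyne.

The drawn product, `C[c:4]1[o:9][n:1][cH:3][c:5]1N(C)C`, fixes which atoms must meet. C3 becomes bonded to C5 and O9 becomes bonded to C4, so two bonds form, C3-C5 and O9-C4, and each end of the chain of three finds its partner in one carbon of the triple bond. The ring of the product has five atoms and runs C3, N1, O9, C4, C5. The methyl group stays on C4, the dimethylamino group stays on C5, and the hydrogen stays on C3. No bond is drawn as broken, and the product as drawn carries no formal charges.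

Two conventions apply to the numbers from here on. What follows is electronic energy at B3LYP-D3(BJ)/def2-SVP in the gas phase, with each barrier counted from the complex of the two partners, wherever nothing else is named. Further, by bond order is meant the Wiberg bond order in the IAO basis, by charge the IAO charge.

The pairs of atoms to look at are C3 with C5 and O9 with C4: at 4% of the stretch of the path in which the bonds change, the electronic energy at B3LYP-D3(BJ)/def2-SVP in the gas phase is 15.3 kcal/mol above the complex of the two partners, with C3-C5 at 2.53 Å (bond order 0.09), O9-C4 at 2.47 Å (0.07).

How high is the barrier on this path? The path has a barrier of 20.3 kcal/mol in electronic energy above the complex of the two partners at B3LYP-D3(BJ)/def2-SVP in the gas phase. Beside it stands a barrier of 23.1 kcal/mol in electronic energy above the complex of the two partners at ωB97M-V/def2-TZVP//B3LYP-D3(BJ)/def2-SVP in the gas phase.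

Where does the transition state lie? The transition state is reached at 23% of the stretch of the path in which the bonds change.

Is that transition state early or late? Early or late is judged here by the bond orders: on average the two forming bonds have come 20% of their way at the transition state (early under 40%, late over 60%), which makes it early; the place on the way, in per cent of the stretch, is a second measure.

Along the path the bonds change in one stage. The bonds to read next are C3-C5 and O9-C4: at 99% of the stretch of the path in which the bonds change, the electronic energy at B3LYP-D3(BJ)/def2-SVP in the gas phase is 63.3 kcal/mol below the complex of the two partners, with C3-C5 at 1.46 Å (bond order 1.17), O9-C4 at 1.46 Å (1.06).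

At 99% of that stretch the path is not yet at its end: the energy there lies 13.4 kcal/mol above the minimum at the product end of the path. The step as a whole has a reaction energy that comes to -76.7 kcal/mol in electronic energy between the minima at the two ends of the path at B3LYP-D3(BJ)/def2-SVP in the gas phase.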